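Notes to self on the hydrogen shift in `[CH2:3]=[CH:5]/[CH:7]=[CH:9]\[C@H:4](C)C(OC)OC`. On seeing the structures, the forecaster thought of a hydrogen migrating from one end of a pentadienyl chain to the other.

What the drawing says. H4 sits on C4, and C4 also bears a methyl group and the carbon with the two methoxy groups. C4 is joined to C9, and the chain runs on through C7 and C5 to the methylene end C3. In the step, H4-C4 breaks and H4-C3 forms. C4-C9 rises to a double bond, and C9-C7 drops to a single bond. C7-C5 rises to a double bond, and C5-C3 drops to a single bond. C3 ends up as a methyl group, and the product is `C/C=C\C=C(\C)C(OC)OC`. With labels, the whole change is `COC(OC)[C@@H:4](C)/[CH:9]=[CH:7]\[CH:5]=[CH2:3]>>COC(OC)/[C:4](C)=[CH:9]\[CH:7]=[CH:5]/[CH3:3]`.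

Now the forecast, kept short. The forecaster pictured H4 bridging C4 and C3 in a cyclic arrangement while the two double bonds slide over by one position. It reasoned that the parent shift of this kind has a high intrinsic barrier, because the carbon skeleton should have to distort and should give up part of its conjugation. The forecaster argued that the bond from the tertiary C4 to its hydrogen should be weaker than one at a primary carbon. It thought that the new, more substituted and conjugated double bond should make the product the more stable side. Both effects were expected to bring the barrier somewhat below that of the parent. The forecaster judged that the two methoxy oxygens, not being conjugated with the diene, should change the barrier hardly at all. For the geometry, the forecaster expected H4 roughly midway between the two carbons, with the breaking bond stretched less than the forming bond is long. Its guess for the look of the transition state was central.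

On to the calculation, starting with the geometry. H4 starts out bonded to C4, with an H4-C4 distance of 1.10 Å at the reactant end of the path. At the saddle point the optimised structure has an H4-C4 distance of 1.43 Å at the transition state. For this breaking bond, the forecast of 1.40 Å for H4-C4 came out 0.03 Å too short, which counts as a hit. The other contact of H4 is the one to the methylene end, and there the structure shows an H4-C3 distance of 1.43 Å. The forecast of 1.50 Å for H4-C3 came out 0.07 Å too long, which counts as a hit. When the transfer is done, the new bond has settled at an H4-C3 distance of 1.10 Å at the product end of the path. The motion across the saddle point has a single imaginary frequency of 1581i cm-1, and within it H4-C4 makes up 52% of the stretching of the two forming and breaking bonds in the imaginary mode.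

Next question: how far has each bond come in electronic terms? A convention to remember before reading these: the bond orders are of Wiberg's kind, in the IAO basis and the charges are IAO charges, at B3LYP-D3(BJ)/def2-SVP. The migrating hydrogen is shared between its two carbons, with an H4-C4 bond order of 0.44 at the transition state and an H4-C3 bond order of 0.46. The carbon chain can be read along its length from C4 to C3. Its outer bonds show a C4-C9 bond order of 1.32 and a C5-C3 bond order of 1.39. Its inner bonds show a C9-C7 bond order of 1.47 and a C7-C5 bond order of 1.45. In terms of progress, H4-C4 has covered 52% of the way to its product bond order, and H4-C3 has covered 48% of the way to its product bond order. As for the course of the path, the path has a single stage, and along the path H4-C4 and H4-C3 change together. Regarding where the saddle point lies between the two ends, the blind forecast that the transition state would be central holds: this is a central transition state.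

A quick look at the charges, each beside its starting value. H4 carries a charge of 0.13 e on H4 at the reactant end of the path and a charge of 0.14 e on H4 at the transition state. C3, the receiving carbon, has a charge of -0.28 e on C3 at the reactant end of the path and a charge of -0.34 e on C3 at the transition state.

Finally the energies. Convention for these: the level is ωB97M-V/def2-TZVP//B3LYP-D3(BJ)/def2-SVP in the gas phase and the energies are given in electronic energy with zero-point energy, unless something else is named; a barrier is counted from the reactant at its lowest located minimum. Between the two sides, the computed balance is a reaction energy in electronic energy with zero-point energy between the separate, relaxed molecules of the two sides at ωB97M-V/def2-TZVP//B3LYP-D3(BJ)/def2-SVP in the gas phase that comes to -2.2 kcal/mol. The climb to the saddle point comes out as a barrier of 35.7 kcal/mol in electronic energy with zero-point energy above the reactant at its lowest located minimum at ωB97M-V/def2-TZVP//B3LYP-D3(BJ)/def2-SVP in the gas phase. Set against that number, the blind forecast of 33.0 kcal/mol for the barrier in electronic energy with zero-point energy above the reactant at its lowest located minimum at ωB97M-V/def2-TZVP//B3LYP-D3(BJ)/def2-SVP in the gas phase came out 2.7 kcal/mol too low.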